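`CC(=O)[N-:3]/[N+:5](C)=[N:6]/C.C[Se][CH:2]=[CH2:4]`

An acetyl group sits on N3 of `CC(=O)[N-:3]/[N+:5](C)=[N:6]/C`, and N3 carries the formal negative charge; methyl groups sit on N5, which carries the formal positive charge, and on N6. In `C[Se][CH:2]=[CH2:4]` a methylseleno group and one hydrogen sit on C2, and C4 is the methylene end of the alkene. The product as drawn is `C[Se][C@@H:2]1[N:3](C(C)=O)[N:5](C)[N:6](C)[CH2:4]1`. The step drawn here, read from left to right, is a 1,3-dipolar cycloaddition of an azimine to an alkene. The azimine is a chain of three nitrogens, N3, N5 and N6, with a double bond between N5 and N6. Two bonds form: N6-C4 joins the methyl-bearing end of that chain to the methylene end of the alkene, and N3-C2 joins the acetyl-bearing end to the selenium-bearing carbon. N6-N5 drops to a single bond, and C4-C2 drops to a single bond. The product is a five-membered ring with no formal charge on any atom, and C2 is its stereocentre as drawn. Every structure stays as optimised in the gas phase; a solvent model changes the energy alone; barriers are heights above the separated molecules; one level serves throughout, B3LYP-D3(BJ)/def2-SVP, and the energies are electronic. The transition state computed for this step is the exo one. This step's barrier stands at 10.1 kcal/mol in a conductor-like polarizable continuum model of acetonitrile and at 9.1 kcal/mol in the SMD (solvation model based on density) continuum model of acetonitrile; the shift with the change of model is -1.0 kcal/mol. Among the steps counted for the class, 224 in all, the shift of the barrier has -0.7 kcal/mol as its median and -1.2 kcal/mol to -0.3 kcal/mol as the span of eight in ten; this step belongs to those counted and lies within that span. Turning to a further step of this class, take 0.7 kcal/mol off the value in the conductor-like model of acetonitrile, and the result estimates that step's barrier in the SMD model of acetonitrile; the margin that goes with the estimate is 0.5 kcal/mol, the span's greatest distance from the median; the margin is as wide as the shift scatters in the class and says nothing of a model's accuracy; with 0.5 kcal/mol of margin on 0.7 kcal/mol, eight cases of ten share the sign of the shift, while its size runs from -1.2 kcal/mol to -0.3 kcal/mol. For the step at hand, 10.1 kcal/mol less 0.7 kcal/mol gives 9.4 kcal/mol; the barrier computed in the SMD model of acetonitrile is 9.1 kcal/mol; the gap, 0.3 kcal/mol, lies inside the margin; without the 0.7 kcal/mol of the rule the gap is 1.0 kcal/mol. On the same geometries the more reliable ωB97M-V/def2-TZVP puts this step's gas-phase barrier 7.9 kcal/mol higher than B3LYP-D3(BJ)/def2-SVP does.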